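`O=c1n(nc(c2c1cccc2)[CH2:2][C:1](=[O:4])[NH:5][c:3]1sccn1)C`

Two fused rings first: a benzene ring shares an edge with a six-membered ring that holds two adjacent nitrogens, a methyl on one of them, and a ring carbonyl. A methylene, C2, links that ring system to the amide carbonyl carbon C1. The amide nitrogen N5 carries H5 and a five-membered thiazole ring, attached through its carbon C3, which sits between the ring nitrogen and the sulfur. Here is the whole thing: `O=c1n(nc(c2c1cccc2)[CH2:2][C:1](=[O:4])[NH:5][c:3]1sccn1)C`. The bond to watch is C1-N5. The step is a turn about the bond from carbon to nitrogen in an N-aryl amide. On C1 sit O4 and C2; on N5 sit H5 and C3, with the thiazole ring behind it. Both energies and geometries rest on OrbMol v2 (a neural network potential). The drawing leaves several things open, and I want them written down before reading the path. Which group holds the side of O4 at each end? Does N5 stay planar on the way over, or does it fold? How far does C1-N5 stretch at the top? Does C1-O4 respond? Does the thiazole ring sit still while the amide turns? What does the crossing cost?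

Shape first, point by point. The side of O4 is held by C3 at the start and by H5 at the end. The dihedral angle O4-C1-N5-H5 reads 65° at the transition state, against about 180° at the start and about 0° at the end. At the saddle point the dihedral angle O4-C1-N5-C3 comes to -65°; it is about 0° at the start and about 170° at the end. At the saddle point both groups on N5 lean toward O4, one on each face of the carbonyl plane. The sum of the three bond angles at N5 goes from 360° at the start to about 340° in the transition state and to 359° at the end. Only one of the two ways over the top was computed. At the start C1-N5 is 1.36 Å, at the transition state 1.45 Å, at the end 1.38 Å. At the saddle point C1-O4 stands at 1.20 Å; it is 1.21 Å at the start and 1.21 Å at the end. C1-C2 moves from 1.52 Å through 1.51 Å at the saddle to 1.52 Å. OrbMol v2 approximates ωB97M-V with def2-TZVPD. A turn about N5-C3 comes with the motion.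

Now the energies. Barriers count from the first minimum, in gas-phase electronic energy, unless said otherwise. Going over from the start costs a barrier of 18.6 kcal/mol in electronic energy. The path started from a single starting conformer. The step ends 4.1 kcal/mol above its start in electronic energy. In free energy at 298 K the end lies at 4.4 kcal/mol against the start. The end state faces a barrier of 14.5 kcal/mol in electronic energy for the way back. The forward crossing carries a free energy barrier of 18.5 kcal/mol at 298 K and one atmosphere (low modes after Grimme).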